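Which bonds change in the step `N[C:6](N)=[C:7]([NH2:9])[C:4]1(N)CC1>>N[C:6](N)([C-:7]=[NH2+:9])[C:4]1(N)CC1`, and what correction separates the two barriers of its one saddle point? C7 bears the amino group N9 and is double-bonded to C6, which bears two amino groups. The third neighbour of C7 is C4, a carbon of a three-membered ring whose other two members are methylene groups, and C4 bears an amino group of its own. None of C4, C6 and C7 carries a hydrogen, and the reactant has no formal charge on any atom. The three carbons form a chain C6, C7, C4 with C7 in the middle, and N9 stands on that middle atom. The class of this step gathers steps that start from one molecule, drawn from a public data set and recomputed at one level, in each of which, as here, a carbon-carbon bond forms, a carbon-carbon bond breaks, a carbon-nitrogen single bond becomes a double bond and a carbon-carbon double bond becomes a single bond. The sorting looks at the changing bonds and at which of them share an atom, at nothing beyond in the molecule; the members hold up to 10 non-hydrogen atoms. C4 changes its partner: C4-C7 breaks and C4-C6 forms. C7-C6 drops to a single bond, and C7-N9 rises to a double bond. At the saddle point C4, C6 and C7 form a three-membered ring, with N9 outside it. The product has the chain C7, C6, C4 with C6 in the middle, and C6 now bears four single bonds: to C4, to C7 and to its two amino groups. C7 has two neighbours, C6 and N9, and a formal negative charge, while N9 has a formal positive charge.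

Measured from the minimum at the reactant end of the path, the two barriers share one level, B3LYP-D3(BJ)/def2-SVP, which also gave geometries and harmonic frequencies; the gas counts as ideal, 1 atm, 298.15 K; in this class one molecule passes through the saddle point. A Gibbs free energy of activation adds to the electronic barrier the changes in zero-point energy, thermal enthalpy and, times minus the temperature, entropy. -1.7 kcal/mol: that is the correction of this step, whose barrier is 63.9 kcal/mol in electronic energy and 62.2 kcal/mol in free energy. Counted over 110 of the class's steps, the correction has a median of -1.6 kcal/mol; the middle four fifths reach from -2.5 kcal/mol to -0.8 kcal/mol; the step told here lies inside that range. An estimate for a further step of the class: its electronic barrier with 1.6 kcal/mol taken off, give or take 0.9 kcal/mol; at least four counted steps in five bear that out. Applied here the rule yields 62.3 kcal/mol, the calculation 62.2 kcal/mol; that leaves 0.1 kcal/mol, which is inside the margin.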